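The chlorinated benzene ring, the cyclic carbamate fused to it and the trifluoromethyl group on that carbamate ring all come through this step untouched, and together they hang from the alkene on a side chain holding an ether oxygen. Here is the step, with the start before the double chevron and the end behind it: `[CuH:3]<-1(<-[CH:2](CO[C@@]2(OC(Nc3c2cc(Cl)cc3)=O)C(F)(F)F)=[CH2:4]1)(<-[P](C)(C)C)<-[P](C)(C)C>>[Cu:3](<-[P](C)(C)C)([CH2:4][CH2:2]CO[C@]1(C(F)(F)F)OC(Nc2c1cc(Cl)cc2)=O)<-[P](C)(C)C`

Arrows in the drawing mark ligand atoms that lend electrons to the metal, and neighbouring carbons with arrows are held side-on as one unit. The ligands of Cu3 at the start include two trimethylphosphine ligands, and beside them Cu3 holds H3 and the alkene C2-C4, with C2 carrying the side chain and C4 being the terminal carbon. What happens here is the shift of a hydride from copper to the inner carbon of a bound alkene. As drawn, C2-H3 forms, and Cu3-H3 and Cu3-C2 break, and in the end structure C4 is a methylene bonded to Cu3, while C2 carries the former H3 and still holds the side chain. OrbMol v2 (a neural network potential) yielded both energies and geometries; the potential was trained to reproduce ωB97M-V/def2-TZVPD, and geometries and energies carry a correction from a small network, which learned at that level from related steps but from none that leave copper on the end carbon.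

Three things stay open on the page. Which carbon of the alkene ends up with copper, and what settled that? The direction of addition was fixed by the drawing and not found by the calculation, and the direction that puts Cu3 on C2 is not told here. Does the hydride have another target in this molecule? Whether the hydride would take another group of the molecule first was not examined. Which spin state are we looking at? The complex was computed as a singlet at all three points.

Now the shape, following H3 first. C2-H3 measures 1.64 Å at the saddle point, and Cu3-H3 is 1.60 Å in the first minimum and 1.64 Å at the saddle point. Copper and the alkene carbons tell the rest of the story: Cu3-C2 is 2.15 Å in the first minimum and 2.13 Å at the saddle, and C2-C4 is 1.36 Å in the first minimum and 1.41 Å in the transition structure. No bond lengths are given for the end, as too few were checked.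

The measure is gas-phase electronic energy, from the starting minimum. The climb to the transition state is a 9.1 kcal/mol barrier. A single initial conformer stands behind the barrier. Past the top, the end lies 18.0 kcal/mol below the start, leaving a barrier of 27.1 kcal/mol for the way back. Keep one item in mind when you quote these figures to the team: electronic energies include no zero-point energy, and a hydrogen moves in this step.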